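`FC(F)(F)C=[C:8]=[O:6].C[C:1](F)=[C:3]=O`

Four bonds have to change, C1-C8, C3-O6, C1-C3 and C8-O6, and the labels on the reaction mark all of them: `FC(F)(F)C=[C:8]=[O:6].C[C:1](F)=[C:3]=O>>C[C@:1]1(F)/[C:8](=C/C(F)(F)F)[O:6][C:3]1=O`. As drawn, from left to right, this step is a [2+2] cycloaddition of two ketenes to a 4-alkylidene beta-lactone (the diketene type).

Take the two starting molecules one at a time. `O=C=CC(F)(F)F` is the ketene that bears the trifluoromethyl group. In the labelled form, `FC(F)(F)C=[C:8]=[O:6]`, C8 is the central carbon of the ketene unit, double-bonded to O6 on one side and, on the other, to a carbon that carries one hydrogen and the trifluoromethyl group. `CC(F)=C=O` is the ketene that bears fluorine, labelled `C[C:1](F)=[C:3]=O`. Its C3 is the central carbon, double-bonded to an oxygen without a label, and its C1 is the outer carbon, which carries a methyl group and a fluorine.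

Two new bonds join the molecules. C1-C8 forms between the outer carbon of the fluorine-bearing ketene and the central carbon of the other ketene. C3-O6 forms between the central carbon of the fluorine-bearing ketene and the oxygen of the other ketene. Nothing in the drawing breaks outright. C1-C3 drops to a single bond, and C8-O6 drops to a single bond.

The product is `C[C@@]1(F)C(=O)O/C1=C\C(F)(F)F`, labelled `C[C@:1]1(F)/[C:8](=C/C(F)(F)F)[O:6][C:3]1=O`. It holds a four-membered ring of three carbons and one oxygen. Going round it, the atoms run C1, C8, O6, C3 and back to C1. O6 is the ring oxygen, single-bonded to C8 and C3. C3 remains a carbonyl carbon, its unlabelled oxygen still double-bonded to it. C8 stands in the ring and keeps a double bond out of the ring, to the carbon with the hydrogen and the trifluoromethyl group, and the drawing fixes the geometry of that double bond.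

At the reacting atoms, then, C1 bears the methyl group and the fluorine, and in the product it has four different neighbours, with its configuration fixed as drawn. The trifluoromethyl group stands one carbon away from C8. C3 and O6 bear no group of their own beyond the atoms already named.

At B3LYP-D3(BJ)/def2-SVP in the gas phase: electronic energies, counted from the complex of the two partners; a bond's progress is the share made of its change in Wiberg bond order between the path's two ends. The barrier comes to 14.3 kcal/mol, the reaction energy to -32.1 kcal/mol. The saddle point has C1-C8 at 1.78 Å (bond order 0.55) and C3-O6 at 2.63 Å (bond order 0.10). There the two forming bonds have come 34% of their way on the mean; in its class, 251 steps computed alike, the median is 33% and eight of ten lie between 26% and 44%: this step lies inside that span. Halved at the median of their reaction energies, -30.8 kcal/mol, these steps show a median of 28% at the saddle points of the more downhill half and of 39% in the other half: in this class the bonds have come less far at the saddle points of the more downhill steps; this step is of the more downhill half. From class to class: of the 87 classes computed alike, the third whose median reaction energies are the most downhill (-107.9 kcal/mol to -31.5 kcal/mol) has its classes' saddle points at a median of 27%, the middle third 39%, the third at the uphill end (-9.5 kcal/mol to +39.7 kcal/mol) 51%; this step's class, at -30.8 kcal/mol, is of the middle third; for related steps textbooks know this direction, the more downhill the earlier the saddle point, as the Hammond postulate. Over the steps of this step's class the bond in C1-C8's place is the further along at the saddle point in 97 of every 100, the one in C3-O6's place in 0; in 3 the two are level or no call can be made; in this step C1-C8 is the further along. On a next step of this step's class allow for 11 points to either side of the class's median: eight of ten or more of its steps lie within that; less far the more downhill that next step is.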